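I start with the two molecules as drawn. One is `CO`, with labels `C[OH:6]`: a methyl group sits on O6, and O6 carries H6. The other is `[H]/[N:4]=[O+:5]/[N-:1]O`. Here N1 bears a formal negative charge and a hydroxyl group. Next to it stands O5 with a formal positive charge, doubly bonded to N4, and N4 carries one hydrogen.

Now the product, `C[O:6][N:1](O)[O:5][NH2:4]`. I go through it atom by atom. O6 is bonded to N1, so N1-O6 forms. The former H6 is now on N4, so N4-H6 forms. O6 has given up its hydrogen, so O6-H6 breaks. Two bonds form and one breaks, and both formal charges are gone in the drawn product. The methyl group stays on O6 and the hydroxyl group stays on N1. That is the whole step: `C[OH:6].[H]/[N:4]=[O+:5]/[N-:1]O>>C[O:6][N:1](O)[O:5][NH2:4]`.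

I fix the geometries next. The saddle point and the minima on both sides were optimised at B3LYP-D3(BJ)/def2-SVP in the gas phase; each other level is a single point on those structures. One convention before any energy: energies are given in electronic energy at B3LYP-D3(BJ)/def2-SVP in the gas phase, unless something else is named, and a barrier is counted from the separated molecules.

How high is the barrier at the geometry's own level? What do the other two levels give for it? I take the three side by side: the barrier in electronic energy above the separated molecules in the gas phase, always with the saddle point and the minima on both sides as optimised at B3LYP-D3(BJ)/def2-SVP, comes to 6.4 kcal/mol at B3LYP-D3(BJ)/def2-SVP, 9.5 kcal/mol at B3LYP/def2-SVP and 13.5 kcal/mol at M06-2X/def2-TZVP.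

Now the shifts against the geometry's own level, in the same order of levels. For the level named next, going from B3LYP-D3(BJ)/def2-SVP to B3LYP/def2-SVP//B3LYP-D3(BJ)/def2-SVP, in electronic energy in the gas phase, raises the barrier, counted from the separated molecules, by 3.1 kcal/mol. For the remaining level, going from B3LYP-D3(BJ)/def2-SVP to M06-2X/def2-TZVP//B3LYP-D3(BJ)/def2-SVP, in electronic energy in the gas phase, raises the barrier, counted from the separated molecules, by 7.1 kcal/mol.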